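`COC[C:1]1=[C:9](OC)[C@@H:8]2CC[C@H:7]1[C:5]2=[O:2]`

The reactant carries two oxygen-bearing groups on its carbon-carbon double bond: a methoxymethyl group on C1 and a methoxy group on C9. The methoxy oxygen is bonded directly to C9, whereas in the methoxymethyl group a methylene separates the oxygen from C1. C9 is bonded to the ring carbon C8, and C1 to the ring carbon C7. C7 and C8 each bear one hydrogen, and two methylene groups link them on one side. The carbonyl carbon C5, doubly bonded to O2, links C7 and C8 as a one-atom bridge. The step as drawn is `COC[C:1]1=[C:9](OC)[C@@H:8]2CC[C@H:7]1[C:5]2=[O:2]>>COC[C:1]1=[CH:7]CC[CH:8]=[C:9]1OC.[C-:5]#[O+:2]`. The step drawn here, read from left to right, is a cheletropic loss of carbon monoxide from a cyclic ketone to a diene. Both ring bonds to the carbonyl carbon, C8-C5 and C7-C5, break. C8-C9 and C1-C7 each rise to a double bond, C9-C1 drops to a single bond, and C5-O2 rises to a triple bond. In the drawn diene, C1 still bears the methoxymethyl group and C9 the methoxy group, while C7 and C8 each keep one hydrogen. That diene is a six-membered ring with two double bonds, and carbon monoxide stands beside it as a separate molecule.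

From these structures alone the forecaster expected a single transition state with no intermediate. It reasoned that the loss of both bonds would be one concerted, orbital-allowed event. The forecaster judged that the transition state would be central, since both bonds would have to stretch before the conjugation of the diene could be established. The two bonds to C5 were not expected to be equivalent. Cleaving C7-C5 should put positive character on C7, and that charge should spread through the C9-C1 double bond onto C9, where a lone pair of the methoxy oxygen should stabilise it. Cleaving C8-C5 should put charge on C8 and then on C1, and the methoxymethyl group there should offer no comparable lone pair in conjugation. The forecaster concluded that C7-C5 would lengthen earlier and that C8-C5 would lag. The forecaster expected a low barrier for a bond-breaking step, since a very stable small molecule and a conjugated diene would form and the methoxy group would assist the cleavage.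

The calculation now takes over from the structures. For all that comes next, unless something else is named, an energy here is an electronic energy at B3LYP-D3(BJ)/def2-SVP in the gas phase, and a barrier is counted from the minimum at the reactant end of the path. Charges are IAO charges and bond orders are Wiberg bond orders in the IAO basis. Going along the path from the reactant end, the place to inspect the two ring bonds to C5 is the crest of the climb, and there at 49% of the stretch of the path in which the bonds change the electronic energy at B3LYP-D3(BJ)/def2-SVP in the gas phase is 33.5 kcal/mol above the minimum at the reactant end of the path, with C8-C5 at 2.19 Å (bond order 0.35), C7-C5 at 1.97 Å (0.47).

How high is that crest? The calculation gives a 33.5 kcal/mol barrier in electronic energy above the minimum at the reactant end of the path at B3LYP-D3(BJ)/def2-SVP in the gas phase. Beside it stands a 37.4 kcal/mol barrier in electronic energy above the minimum at the reactant end of the path at ωB97M-V/def2-TZVP//B3LYP-D3(BJ)/def2-SVP in the gas phase. On the height of the climb, the blind forecast of 20.0 kcal/mol for the barrier in electronic energy above the minimum at the reactant end of the path at B3LYP-D3(BJ)/def2-SVP in the gas phase was 13.5 kcal/mol too low.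

Where on the path does the crest lie? The transition state lies at 49% of the stretch of the path in which the bonds change. The blind forecast that the transition state would be central holds: judged by how far the bond changes have come, the transition state is central.

Do the two ring bonds to the carbonyl carbon change together or one after the other? C8-C5 reaches half of its change at 40% of the stretch of the path in which the bonds change, and C7-C5 reaches half of its change at 49% of that stretch. The blind forecast that the path would run in one stage holds: along the path the bonds change in one stage. As to the sequence, the forecast that C7-C5 would change before C8-C5 along the path has the numbers leaning against it: they put C8-C5 ahead, though not by enough on every measure for a firm call.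

On the other side of the crest the same two bonds are there to be read again: at 75% of the stretch of the path in which the bonds change the electronic energy at B3LYP-D3(BJ)/def2-SVP in the gas phase is 25.3 kcal/mol above the minimum at the reactant end of the path, with C8-C5 at 2.45 Å (bond order 0.13), C7-C5 at 2.30 Å (0.16). At 75% of that stretch the path is not yet at its end: the energy there lies 20.0 kcal/mol above the minimum at the product end of the path. The step as a whole has a reaction energy in electronic energy between the minima at the two ends of the path at B3LYP-D3(BJ)/def2-SVP in the gas phase that comes to 5.3 kcal/mol.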